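On seeing `C=[C:3]1[NH:5][C:8]1(C(=O)O)[NH:1]C>>[H]/[N:5]=[C:8](/C(=O)O)[C:3](=C)[NH:1]C`, the forecaster thought of one molecule rearranging by itself in a single event. The left side has a three-membered ring made of C3, N5 and C8. C3 carries an exocyclic methylene, N5 carries one hydrogen, and C8 carries the carboxylic acid group and the methylamino nitrogen N1. On the right the ring is gone. C3-N5 breaks, N1-C8 breaks, N1-C3 forms, and C8-N5 rises to a double bond. So the methylamino nitrogen has moved from C8 to the neighbouring C3, and N5 ends as an imine nitrogen on C8, with the methylene still on C3.

The forecaster pictured N1 bridging C3 and C8 at the saddle point. C3-N5 should break unevenly, with N5 keeping the electrons and pushing them into C8. C3 would then turn into a cationic centre next to the methylene, and that centre should pull the lone pair of N1 toward it. The forecaster reasoned that opening the small ring would lower the cost. Breaking a carbon-nitrogen bond with no outside base or solvent should still be expensive, and the forecaster thought that N1 would also pay for reorganising its lone pair. From these costs the forecaster inferred one figure for the barrier. Both partial bonds to N1 should be stretched at the saddle point. N1-C8 was thought to stay somewhat shorter than N1-C3, since the new bond should trail the cation growing at C3. The forecaster concluded that three bonds changing in a balanced way would make the transition state central.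

The calculation takes up the same step. Energies are given in electronic energy at M06-2X/def2-TZVP//B3LYP-D3(BJ)/def2-SVP in the gas phase, unless something else is named, and a barrier is counted from the minimum at the reactant end of the path. For this rearrangement the calculation gives a 75.7 kcal/mol barrier in electronic energy above the minimum at the reactant end of the path at M06-2X/def2-TZVP//B3LYP-D3(BJ)/def2-SVP in the gas phase. The blind forecast of 38.0 kcal/mol for the barrier in electronic energy above the minimum at the reactant end of the path at M06-2X/def2-TZVP//B3LYP-D3(BJ)/def2-SVP in the gas phase came out 37.7 kcal/mol too low. Next comes a reaction energy of -19.5 kcal/mol in electronic energy between the minima at the two ends of the path at M06-2X/def2-TZVP//B3LYP-D3(BJ)/def2-SVP in the gas phase.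

At the saddle point the reacting atoms form a ring of four atoms. The optimised structure has a single imaginary frequency of 382i cm-1. Of the stretching of the three forming and breaking bonds in the imaginary mode, N1-C3 makes up 66%. The path has a single stage.

Now the new bond between N1 and C3. The product end of the path has N1-C3 measuring 1.37 Å at the product end of the path, and the saddle point has N1-C3 measuring 2.09 Å at the transition state. The forecast of 1.95 Å for N1-C3 came out 0.14 Å too short, which counts as a hit. The old bond from N1 to C8 comes next. The computed path has N1-C8 measuring 1.41 Å at the reactant end of the path and N1-C8 measuring 1.50 Å at the transition state. The forecast of 1.85 Å for N1-C8 came out 0.35 Å too long. In the ring, the calculation has C3-N5 measuring 1.39 Å at the reactant end of the path and C3-N5 measuring 2.36 Å at the transition state.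

The bond orders are of Wiberg's kind, in the IAO basis and the charges are IAO charges, at B3LYP-D3(BJ)/def2-SVP. How far has each bond come? Bond by bond, the saddle point has a bond order of 0.41 for N1-C3 at the transition state, a bond order of 0.32 for C3-N5 and a bond order of 0.84 for N1-C8. Beside them stands a bond order of 1.14 for C8-N5. Counted against the change each bond has to make, N1-C3 has made 34% of its change in bond order. For the ring bond, C3-N5 has made 72% of its change in bond order. At the old bond to N1, N1-C8 has made 21% of its change in bond order. These bonds thus change in a less balanced way than the forecaster expected. Across the whole shift, along the path N1-C8 lags behind C3-N5. For the overall look of the saddle point, on average the three forming and breaking bonds stand at 43% of their change in bond order at the transition state. The blind forecast that the transition state would be central holds: the saddle point is central.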